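The exam question asks how this step runs along its path from the reactant end to the product end: `c1ccc([C:6]2=[CH:4][C:10](=[O:1])[C:7](=[O:2])[N:3]2c2ccncc2)cc1>>c1ccc(/[C:6]([CH:4]=[C:10]=[O:1])=[N:3]\c2ccncc2)cc1.[C-:7]#[O+:2]`. The reactant is a five-membered ring with two neighbouring carbonyl groups. N3 carries the pyridyl ring, C6 carries the phenyl group, and C4 carries one hydrogen. O2 sits on C7 and O1 on C10, and C7 stands between N3 and C10. C6 is double-bonded to C4, and C4 is joined to C10. C7 and C10 carry no group beyond their oxygen atoms. The step drawn here, read from left to right, is a loss of carbon monoxide from a pyrrole-2,3-dione to an imidoylketene. N3-C7 and C7-C10 are the two bonds that break, and both end at C7, so C7 leaves with O2 as carbon monoxide. The right-hand side holds two species, the imidoylketene `[O:1]=[C:10]=[CH:4]/[C:6](=[N:3]/c1ccncc1)c1ccccc1` and carbon monoxide `[C-]#[O+]`. In the drawn imidoylketene N3-C6 rises to a double bond, C4-C6 drops to a single bond and C10-C4 rises to a double bond; in the carbon monoxide C7-O2 rises to a triple bond. C10 keeps O1, the phenyl group stays on C6 and the pyridyl ring stays on N3.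

For the path itself, unless something else is named, an energy here is an electronic energy at B3LYP-D3(BJ)/def2-SVP in the gas phase, and a barrier is counted from the minimum at the reactant end of the path. Throughout, by bond order is meant the Wiberg bond order in the IAO basis. The two bonds to look at on the way are N3-C7 and C7-C10, the pair that holds C7 in the ring. 25% into the stretch of the path in which the bonds change, the electronic energy at B3LYP-D3(BJ)/def2-SVP in the gas phase stands at 27.7 kcal/mol above the minimum at the reactant end of the path; N3-C7 is 1.74 Å long (bond order 0.69), C7-C10 is 1.86 Å long (0.65).

Where does the transition state lie? The transition state lies at 55% of the stretch of the path in which the bonds change. The two breaking bonds have made 72% of their change in bond order at the transition state, on average: by that measure (under 40% early, over 60% late) it is late; where it lies on the way, in per cent of the stretch, is another measure.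

How high is the barrier? The calculation finds a barrier in electronic energy above the minimum at the reactant end of the path at B3LYP-D3(BJ)/def2-SVP in the gas phase that comes to 40.1 kcal/mol. Beside it stands a barrier in electronic energy above the minimum at the reactant end of the path at ωB97M-V/def2-TZVP//B3LYP-D3(BJ)/def2-SVP in the gas phase that comes to 39.2 kcal/mol.

At C7 the bonds to look at are still N3-C7 and C7-C10, with O2 on C7. 99% into the stretch of the path in which the bonds change, the electronic energy at B3LYP-D3(BJ)/def2-SVP in the gas phase stands at 36.1 kcal/mol above the minimum at the reactant end of the path; N3-C7 is 2.54 Å long (bond order 0.09), C7-C10 is 2.81 Å long (0.03). The point at 99% of that stretch is not the path's end: its energy stands 4.2 kcal/mol above the minimum at the product end of the path. The step comes with a reaction energy of 31.9 kcal/mol in electronic energy between the minima at the two ends of the path at B3LYP-D3(BJ)/def2-SVP in the gas phase. This step's reaction energy is better taken from ωB97M-V/def2-TZVP, which on the same geometries gives +23.4 kcal/mol.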